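`CC(=O)[N-:6][N+:5](C)=[CH2:7].NC(=O)[CH:3]=[CH2:1]`

An acetyl group on N6, a methyl group on N5 and a primary amide group on C3 are what the reacting atoms and their neighbours carry beyond hydrogen in the reaction as drawn: `CC(=O)[N-:6][N+:5](C)=[CH2:7].NC(=O)[CH:3]=[CH2:1]>>CC(=O)[N:6]1[N:5](C)[CH2:7][C@H:3](C(N)=O)[CH2:1]1`. The step drawn here, read from left to right, is a 1,3-dipolar cycloaddition of an azomethine imine to an alkene.

The azomethine imine `[CH2:7]=[N+:5](C)[N-:6]C(C)=O` is an open chain of N6, N5 and C7. N6 bears the formal negative charge, has no hydrogen, and is bonded to the carbonyl carbon of the acetyl group. N5 bears the formal positive charge and its methyl group, and is joined to N6 by a single bond and to C7 by a double bond. C7 is a methylene end with two hydrogens and no other group. The alkene `[CH2:1]=[CH:3]C(N)=O` is acrylamide. Its C1 is a methylene end with two hydrogens, and C3 bears one hydrogen and the carbonyl carbon of the amide group, whose nitrogen carries two hydrogens. Two bonds form, both between the two molecules. C7-C3 forms between the methylene end of the azomethine imine and the alkene carbon that bears the amide group. N6-C1 forms between the negatively charged nitrogen and the methylene end of the alkene. C7-N5 drops to a single bond, and C3-C1 drops to a single bond. No bond breaks. The product `CC(=O)[N:6]1[CH2:1][C@@H:3](C(N)=O)[CH2:7][N:5]1C` has a new five-membered ring of N6, N5, C7, C3 and C1 with the two nitrogens adjacent, carries no formal charges, and has C3 as a stereocentre, drawn in one configuration. The transition state computed for this step is exo, with the carbonyl group of acrylamide s-trans to the C3-C1 double bond.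

Gas phase, electronic energies, barriers from the complex of the two partners; the geometries come from B3LYP-D3(BJ)/def2-SVP. Counted from the separated molecules this step's barrier at B3LYP-D3(BJ)/def2-SVP is 0.3 kcal/mol: the two first bind to a complex 11.3 kcal/mol below them, and it is from that complex that the climb to the saddle point starts; so the barriers here count from it. One caution: in a basis of this size each partner borrows the other's basis functions once the two are close, which lowers the complex and the transition state by a few kcal/mol against the separated molecules (basis-set superposition). The barrier of this step: 11.6 kcal/mol at B3LYP-D3(BJ)/def2-SVP; 14.5 kcal/mol at ωB97M-V/def2-TZVP; the move, +2.9 kcal/mol. Over 133 steps of the class, computed alike, that change has a median of +3.7 kcal/mol; its middle eight tenths run from +2.5 kcal/mol to +4.4 kcal/mol: this step lies inside that span. What to allow for on a next step of this class computed alike: 1.2 kcal/mol around the barrier at B3LYP-D3(BJ)/def2-SVP with the class's median added, as in eight of ten or more of these steps. For this step too the sum came within the allowance: 15.3 kcal/mol, 0.8 kcal/mol from its barrier at ωB97M-V/def2-TZVP; without the median added the miss is 2.9 kcal/mol; this step is one of the 133 steps counted.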